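Start with what is drawn. The phenyl member starts from `[BH3-:8][NH2+:3]c1ccccc1` and the propyl member from `[BH3-:8][NH2+:3]CCC`, and both meet the same partner, `[CH2:4]=[N:6]C1CC1`. In each of the first two, N3 carries two hydrogens, the boron atom B8 and the varied group, with a formal plus charge on N3 and a formal minus charge on B8. B8 carries three hydrogens. In the partner, N6 carries a cyclopropyl ring and is double-bonded to the methylene carbon C4. For the phenyl member, the whole step as drawn is `c1ccc([NH2+:3][BH3-:8])cc1.C1CC1[N:6]=[CH2:4]>>c1ccc([NH:3][BH2:8])cc1.C1CC1[NH:6][CH3:4]`. H3 moves from N3 to N6, and H8 moves from B8 to C4. So H3-N3 and B8-H8 break, H3-N6 and H8-C4 form, and C4-N6 drops to a single bond. The one change, phenyl for propyl, sits directly on N3, an atom that loses a bond, and right next to B8, which loses one too.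

What might that group do? The forecaster reasoned that the two moving hydrogens would answer it in opposite ways. The forecaster expected the phenyl ring to make the hydrogen on N3 more acidic and to steady N3 as that proton left. The forecaster thought the propyl chain would be the better donor into boron, with more hydridic hydrogens on B8 as the result. The forecaster pictured a more stable product with the phenyl ring on N3, and that should pull the barrier down. The forecaster judged the effect at boron to be the smaller, indirect one. The forecaster concluded that the phenyl member would have the lower barrier, and it guessed a size for the gap.

Energies are given in electronic energy at ωB97M-V/def2-TZVP//B3LYP-D3(BJ)/def2-SVP in the gas phase and a barrier is counted from the separated molecules, unless something else is named. The blind forecast that the phenyl member would have the lower barrier holds: the barrier in electronic energy above the separated molecules at ωB97M-V/def2-TZVP//B3LYP-D3(BJ)/def2-SVP in the gas phase for the propyl member, 15.1 kcal/mol, is higher than that for the phenyl member, 12.0 kcal/mol. On the size of the gap, the blind forecast of 2.5 kcal/mol for the gap by which the phenyl member would lie below the other, both barriers taken in electronic energy above the separated molecules at ωB97M-V/def2-TZVP//B3LYP-D3(BJ)/def2-SVP in the gas phase, came out 0.6 kcal/mol too small, which counts as a hit. With the propyl chain on N3, the barrier in electronic energy above the separated molecules at ωB97M-V/def2-TZVP//B3LYP-D3(BJ)/def2-SVP in the gas phase of the propyl member lies 3.1 kcal/mol above that of the phenyl member.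

Now the two transition states, taken bond by bond. The bond orders are of Wiberg's kind, in the IAO basis, at B3LYP-D3(BJ)/def2-SVP. The group sits on N3. Next to ask about is the path of H3, through H3-N3 and H3-N6. The two members are about the same in the share of its change in bond order that H3-N6 has made and the share of its change in bond order that H3-N3 has made, all at the transition state. Within each member, at the transition state of the phenyl member, H3-N3 and H3-N6 are about equally far along, and H3-N3 and H3-N6 are about equally far along at the transition state of the propyl member.

B8 stands next to N3. That brings up the path of H8, through B8-H8 and H8-C4. The share of its change in bond order that B8-H8 has made at the transition state of the phenyl member, 31%, is smaller than that at the transition state of the propyl member, 44%. On the carbon side, the share of its change in bond order that H8-C4 has made at the transition state of the propyl member, 42%, is larger than that at the transition state of the phenyl member, 28%. Within each member, B8-H8 and H8-C4 are about equally far along at the transition state of the phenyl member, and B8-H8 and H8-C4 are about equally far along at the transition state of the propyl member.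

Taking the step as a whole, the four forming and breaking bonds have made 35% of their change in bond order on average at the transition state of the phenyl member, and the four forming and breaking bonds have made 40% of their change in bond order on average at the transition state of the propyl member. How evenly do the bonds change? The two transition states show a synchronicity of 0.90 at the transition state of the phenyl member and a synchronicity of 0.95 at the transition state of the propyl member.

Where does the step end? At its end, the reaction energy in electronic energy between the separate, relaxed molecules of the two sides at ωB97M-V/def2-TZVP//B3LYP-D3(BJ)/def2-SVP in the gas phase for the propyl member, -28.6 kcal/mol, is higher than that for the phenyl member, -33.0 kcal/mol. The barrier in electronic energy above the separated molecules at B3LYP-D3(BJ)/def2-SVP in the gas phase for the phenyl member, 3.9 kcal/mol, is lower than that for the propyl member, 6.4 kcal/mol.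

Does the share of H8-C4 at the transition state go along with the barrier in this pair?

In this pair the lower barrier in electronic energy above the separated molecules at ωB97M-V/def2-TZVP//B3LYP-D3(BJ)/def2-SVP in the gas phase goes with the smaller share of its change in bond order that H8-C4 has made at the transition state.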